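The two molecules are an aryl azide bearing a fluorine para to the azide group, and an enal whose alkene carries a methyl group at one end and the aldehyde group at the other: `Fc1ccc([N:8]=[N+:1]=[N-:6])cc1.C/[CH:5]=[CH:3]/C=O>>C[C@@H:5]1[N:6]=[N:1][N:8](c2ccc(F)cc2)[C@H:3]1C=O`. The product as drawn is a five-membered ring of three nitrogens and two carbons. Two bonds form, N8-C3 and N6-C5. In the calculation, the reactant end of the path is one complex in which the two partners lie side by side.

The IAO charges on the labelled atoms, at B3LYP-D3(BJ)/def2-SVP, in e, each at the reactant end of the path, at the transition state and at the product end: N8 -0.25, -0.16, -0.07; N1 0.33, 0.17, -0.02; N6 -0.18, -0.16, -0.18; C3 -0.20, -0.15, -0.09; C5 -0.07, -0.09, -0.02.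

N1 is the central nitrogen of the azide group, drawn with a formal positive charge between N8 and N6, and on the way to the transition state N1 has become more negative by 0.16 e: the largest such shift among the labelled atoms. Between the azide and the enal as whole molecules, neither partner's net charge reaches 0.05 e at the transition state.

Again reactant end, transition state, product end of the path: the Wiberg orders (IAO basis, at B3LYP-D3(BJ)/def2-SVP) of the bonds that change: N8-C3 0.00, 0.30, 0.96; N6-C5 0.00, 0.44, 0.98; N8-N1 1.52, 1.41, 1.13; C3-C5 1.82, 1.41, 0.95; N6-N1 2.30, 2.03, 1.82.

N8-C3 joins the aryl-bearing nitrogen to the alkene carbon next to the aldehyde group, and N6-C5 joins the terminal nitrogen to the methyl-bearing carbon; at the transition state the bonds that form or break have gone through about the same share of their change in bond order: 31% to 45%. A synchronicity of 1 would mean that the bonds that form or break (N8-C3 and N6-C5) have all gone through the same share of their change in bond order at the transition state; it is 0.82, and the bonds that only change their order are not counted in it.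

The Wiberg orders of an atom's own changing bonds, summed at the reactant end of the path, then at the transition state, then at the product end: N1 (N8-N1 and N6-N1): 3.82, 3.44, 2.95, with a value at the transition state that is neither its lowest nor its highest by as much as 0.10.

For the closure of the ring of five reacting atoms, with the enal s-trans, the computed saddle point corresponds to a barrier of 20.2 kcal/mol in electronic energy above the separated molecules at ωB97M-V/def2-TZVP//B3LYP-D3(BJ)/def2-SVP in the gas phase.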